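Look at the left side of `CC(C)(C)c1cccc([CH:8]=[O+:6][BH3-:1])c1>>CC(C)(C)c1cccc([CH2:8][O:6][BH2:1])c1` and ask what sits on each reacting atom. C8 carries one hydrogen and a benzene ring, and a double bond joins it to O6. O6 has C8 on one side and B1 on the other, and it bears the formal positive charge. B1 carries three hydrogens, one of them named H1, and it bears the formal negative charge. What else is on the benzene ring? A tert-butyl group, meta to the ring carbon that holds C8, with one ring carbon between the two. It is attached to none of the reacting atoms.

The step drawn here, read from left to right, is a hydride shift from boron to carbon in the Lewis adduct of a borane and a carbonyl compound.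

So which bonds change between the named atoms? H1-C8 forms and B1-H1 breaks. C8-O6 drops to a single bond. B1-O6 is drawn as a single bond on both sides of the arrow. The benzene ring and the tert-butyl group are drawn the same on both sides as well.

What is new in the product? C8 now bears two hydrogens, the former H1 among them, beside the ring and O6. O6 is a neutral oxygen with two single bonds, one to C8 and one to B1. B1 is a neutral boron that bears two hydrogens and O6. Both formal charges of the adduct are gone.

Counted from the reactant at its lowest located minimum: electronic energies, gas phase, geometries from B3LYP-D3(BJ)/def2-SVP throughout. -0.8 kcal/mol: by so much this step's barrier moves from B3LYP-D3(BJ)/def2-SVP, 16.1 kcal/mol, to B3LYP-D3(BJ)/def2-TZVP, 15.3 kcal/mol. For that change the class's median is -0.8 kcal/mol over 120 steps computed alike; eight of ten lie between -1.4 kcal/mol and -0.3 kcal/mol; this step lies inside that span. The barrier at B3LYP-D3(BJ)/def2-SVP with the class's median added came within 0.6 kcal/mol of the barrier at B3LYP-D3(BJ)/def2-TZVP in eight of ten or more of these steps: allow for as much on a next step of the class. For this step the sum is 15.3 kcal/mol and the barrier at B3LYP-D3(BJ)/def2-TZVP 15.3 kcal/mol: 0.0 kcal/mol apart, within the allowance; without the median added the miss is 0.8 kcal/mol; this step is itself among the 120 steps counted.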